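Which atoms join in this step, and what should I take from its numbers?

Begin with the drawing, `C1CC12[CH:4]=[CH:7][CH:1]=[CH:3]2.C[C:9](c1ccco1)=[S:8]>>C[C@@:9]1(c2ccco2)[C@@H:4]2C3(CC3)[C@@H:3]([CH:1]=[CH:7]2)[S:8]1`, and with what sits on the labelled atoms. The molecule `C[C:9](=[S:8])c1ccco1` is a thioketone: C9 carries a methyl group and a furan ring, attached through the ring carbon next to the furan oxygen, and a double bond joins C9 to S8. The diene `[CH:7]1=[CH:4]C2([CH:3]=[CH:1]1)CC2` is a five-membered carbon ring with double bonds at C4-C7 and C1-C3 and a single bond at C7-C1. C4 and C3 each carry one hydrogen, and both are bonded to the same ring carbon. That carbon is also a member of a cyclopropane ring, which shares this one atom with the five-membered ring.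

The step drawn here, read from left to right, is a hetero-Diels-Alder reaction of a diene with a thiocarbonyl compound.

Two bonds form, and C4-C9 and C3-S8 are the new bonds on the product side. No bond breaks completely. C9-S8 drops to a single bond, C4-C7 drops to a single bond, C1-C3 drops to a single bond, and C7-C1 rises to a double bond.

The product `C[C@:9]1(c2ccco2)[S:8][C@@H:3]2[CH:1]=[CH:7][C@H:4]1C21CC1` is one bicyclic molecule with C4 and C3 as its bridgeheads. Three bridges link them: C7 and C1; C9 and S8; and the cyclopropane carbon. C9 now carries the methyl group, the furan ring, S8 and C4. C3 carries S8, C1, the cyclopropane carbon and one hydrogen. C9, C4 and C3 are drawn as stereocentres.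

The energies are electronic, in the gas phase; the geometries come from B3LYP-D3(BJ)/def2-SVP and stay the same at both levels; a reaction energy is the difference between the separate, relaxed molecules of the two sides.

From B3LYP/def2-SVP to B3LYP-D3(BJ)/def2-SVP this step's reaction energy goes from -4.1 kcal/mol to -17.0 kcal/mol; the shift is -12.9 kcal/mol.

Among the 160 steps counted for this class, the median shift is -11.5 kcal/mol and eight of ten fall between -14.2 kcal/mol and -7.9 kcal/mol; this step is among those counted and lies inside that span.

Given a further step of the class, take 11.5 kcal/mol off the value at B3LYP/def2-SVP, and the result estimates that step's reaction energy at B3LYP-D3(BJ)/def2-SVP, give or take 3.6 kcal/mol, as far as that span reaches from the median; the margin is on the shift between the two levels alone, not on how accurate either level is.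

Applied to this step, the rule turns -4.1 kcal/mol into -15.6 kcal/mol (less 11.5 kcal/mol); the value computed at B3LYP-D3(BJ)/def2-SVP is -17.0 kcal/mol, a gap of 1.4 kcal/mol, inside the margin; if the 11.5 kcal/mol is left out, the gap comes to 12.9 kcal/mol.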